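In `C/[N:8]=[CH:6]/[C:7](C(F)(F)F)=[N+:2]=[N-:4]>>C[n:8]1[cH:6][c:7](C(F)(F)F)[n:2][n:4]1` a methyl group sits on the imine nitrogen N8, and a trifluoromethyl group sits on the diazo carbon C7. As drawn, from left to right, this step is a ring closure of an alpha-diazoimine to a 1,2,3-triazole. The imine carbon C6 carries one hydrogen and stands between N8 and C7. The diazo unit joins C7 to N2, which bears a formal positive charge, and N2 to the end nitrogen N4, which bears a formal negative charge. N8 and N4 are the two ends of an open chain of five atoms: N8, C6, C7, N2, N4. The new bond is N8-N4, and it closes that chain into a five-membered ring. N4 has one neighbour in the alpha-diazoimine and two in the triazole, N2 and N8. N8 has two neighbours in the alpha-diazoimine, the methyl carbon and C6, and three in the triazole. N8-C6 drops to a single bond. C6-C7 rises to a double bond and C7-N2 drops to a single bond in a Kekulé drawing of the triazole. The product carries no formal charges. As its zero a barrier has the reactant at its lowest located minimum; the barriers told here are electronic energies, all at B3LYP-D3(BJ)/def2-SVP; the geometries are those optimised in the gas phase, and a solvent model enters by single-point energies on them. This step's barrier stands at 6.2 kcal/mol in a conductor-like polarizable continuum model of acetonitrile and at 5.7 kcal/mol in the SMD (solvation model based on density) continuum model of acetonitrile; that makes a shift of -0.5 kcal/mol. Looking at all 92 counted steps of this class, the shifts centre on a median of -0.6 kcal/mol, with eight of ten inside -0.7 kcal/mol to -0.4 kcal/mol; this step belongs to those counted and lies within that span. For a further step that belongs to this class, take 0.6 kcal/mol off the value in the conductor-like model of acetonitrile, and the result estimates that step's barrier in the SMD model of acetonitrile, plus or minus 0.2 kcal/mol, the span's greatest distance from the median; that margin is on the change of model alone. With this step's own numbers the rule reads 6.2 kcal/mol less 0.6 kcal/mol, or 5.6 kcal/mol; the calculation in the SMD model of acetonitrile gives 5.7 kcal/mol, a distance of 0.1 kcal/mol, inside the margin; had nothing been taken off, 0.5 kcal/mol would lie between the two.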